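One substituent sits on the reacting atoms of `[CH:6]#[N+:1][NH-:4].COC(OC)[C:9]#[CH:7]>>COC(OC)[c:9]1[nH:4][n:1][cH:6][cH:7]1`: the dimethoxymethyl group on C9. Its neighbour C7, the other end of the carbon-carbon triple bond, bears a hydrogen. In the three-atom chain, C6 and N4 each bear a hydrogen as well, C6 is triple-bonded to N1, and the formal positive charge stands on N1 with the formal negative charge on N4.

The step drawn here, read from left to right, is a 1,3-dipolar cycloaddition of a nitrile imine to an alkyne.

Partner A is `[CH:6]#[N+:1][NH-:4]`, which bears N1, N4 and C6, and partner B is `[CH:7]#[C:9]C(OC)OC`, which bears C7 and C9. Two bonds form, C6-C7 and N4-C9, and they close a five-membered ring of C6, C7, C9, N4 and N1. The hydrogen on N4 stays in place and C9 keeps its dimethoxymethyl group, so in the product that group stands next to N4.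

The forecaster reasoned that C6 was the more nucleophilic and polarizable terminus of partner A. It reasoned that C7 was the more accessible carbon of partner B and the more electrophilic one, given the inductive pull of the acetal group on C9. C6-C7 should therefore be further along than N4-C9 at the transition state, and N4-C9 should be the longer contact. For the barrier, the forecaster reasoned that nitrile imines were very reactive dipoles and that this parent dipole was unencumbered. It judged that the acetal group would activate the alkyne only mildly.

The transition state comes next, and with it the length of each contact. The optimised structure has 2.38 Å for C6-C7 and 2.36 Å for N4-C9 at the transition state. The forecast of 2.20 Å for C6-C7 turned out 0.18 Å too short. As for N4-C9, the forecast of 2.45 Å for N4-C9 turned out 0.09 Å too long, which counts as a hit. The finished ring then has C6-C7 measuring 1.42 Å at the product end of the path and N4-C9 measuring 1.36 Å.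

A second measure joins the lengths: by bond order is meant the Wiberg bond order in the IAO basis, by charge the IAO charge, at B3LYP-D3(BJ)/def2-SVP. The two forming bonds stand at C6-C7 with a bond order of 0.23 at the transition state and N4-C9 with a bond order of 0.20. Measured against the whole path, C6-C7 has made 17% of its change in bond order, and N4-C9 has made 15% of its change in bond order. Turning to the balance between the two bonds, the blind forecast that C6-C7 would be further along than N4-C9 at the transition state does not hold: at the transition state, C6-C7 and N4-C9 are about equally far along. The calculation records a synchronicity of 0.95 at the transition state. The bonds within the partners stand at N1-N4 with a bond order of 1.50 at the transition state, C6-N1 with a bond order of 2.15 and C7-C9 with a bond order of 2.65. Where on the path does this structure lie? The transition state is early, and the path has a single stage.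

How high is the climb to it? For the energies, here the level is ωB97M-V/def2-TZVP//B3LYP-D3(BJ)/def2-SVP in the gas phase, energies are told in electronic energy and a barrier is measured from the complex of the two partners, save where something else is named. The calculation gives a barrier of 11.6 kcal/mol at ωB97M-V/def2-TZVP//B3LYP-D3(BJ)/def2-SVP in the gas phase, in electronic energy, above the complex of the two partners. The blind forecast of 9.0 kcal/mol for the barrier in electronic energy above the complex of the two partners at ωB97M-V/def2-TZVP//B3LYP-D3(BJ)/def2-SVP in the gas phase turned out 2.6 kcal/mol too low.

What does it take to bend each partner into its shape? The electronic distortion energy of partner B at B3LYP-D3(BJ)/def2-SVP in the gas phase, 5.3 kcal/mol, is smaller than that of partner A, 10.2 kcal/mol. The attraction between the bent partners enters the balance as well. The 10.2 kcal/mol of electronic energy to distort partner A, the 5.3 kcal/mol of electronic energy to distort partner B and the electronic interaction energy of -12.4 kcal/mol between them add up to the barrier of 3.1 kcal/mol in electronic energy above the separated molecules at B3LYP-D3(BJ)/def2-SVP in the gas phase.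

The path closes with a -110.2 kcal/mol reaction energy at ωB97M-V/def2-TZVP//B3LYP-D3(BJ)/def2-SVP in the gas phase, in electronic energy, between the minima at the two ends of the path.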